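Let us put the step on the board and read it from left to right: `CN1[CH2:7][C:3](c2ccc(C#N)cc2)=[C:4](C)[CH2:5]1>>Cn1[cH:7][c:3](-c2ccc(C#N)cc2)[c:4](C)[cH:5]1.[H][H]`.

Two bonds have to break, H7-C7 and C5-H5, and one has to form, H7-H5. The step drawn here, read from left to right, is a loss of dihydrogen from a five-membered ring (a 1,4-elimination across the ring).

Now we walk around the ring as drawn on the left of the arrow. It has five members: the nitrogen with its methyl group, then C7, C3, C4 and C5. C3 carries the aryl group with the cyano group on it, C4 carries a methyl group, and these two ring carbons share the double bond. C7 and C5 are the two ring carbons bonded to nitrogen, and each gives up one hydrogen. On the right of the arrow, C7-C3 rises to a double bond and C4-C5 rises to a double bond, and C3-C4 drops to a single bond.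

So we have the structures, and we have questions. How high is the saddle point of this step at each level we have? What reaction energy does each level give? And how far does each barrier lie from the one at the level of the geometry?

The saddle point and the minima on both sides were optimised at B3LYP-D3(BJ)/def2-SVP, and every other level we name is a single point on those structures. What follows is electronic energy at B3LYP-D3(BJ)/def2-SVP in the gas phase wherever nothing else is named, with each barrier counted from the reactant at its lowest located minimum.

For the saddle point as optimised, the calculation finds a barrier of 45.4 kcal/mol in electronic energy above the reactant at its lowest located minimum at B3LYP-D3(BJ)/def2-SVP in the gas phase. We change the basis set and write down a barrier of 46.3 kcal/mol in electronic energy above the reactant at its lowest located minimum at B3LYP-D3(BJ)/def2-TZVP//B3LYP-D3(BJ)/def2-SVP in the gas phase. A second functional on the original basis set brings a barrier of 44.6 kcal/mol in electronic energy above the reactant at its lowest located minimum at PBE0-D3(BJ)/def2-SVP//B3LYP-D3(BJ)/def2-SVP in the gas phase. A third functional, on the second basis set, brings a barrier of 47.9 kcal/mol in electronic energy above the reactant at its lowest located minimum at ωB97M-V/def2-TZVP//B3LYP-D3(BJ)/def2-SVP in the gas phase.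

Now the two sides of the arrow, in the same order of levels. We begin with a reaction energy in electronic energy between the separate, relaxed molecules of the two sides at B3LYP-D3(BJ)/def2-SVP in the gas phase that comes to 5.3 kcal/mol. Beside it we write a reaction energy in electronic energy between the separate, relaxed molecules of the two sides at B3LYP-D3(BJ)/def2-TZVP//B3LYP-D3(BJ)/def2-SVP in the gas phase that comes to 4.3 kcal/mol. Then comes a reaction energy in electronic energy between the separate, relaxed molecules of the two sides at PBE0-D3(BJ)/def2-SVP//B3LYP-D3(BJ)/def2-SVP in the gas phase that comes to 8.4 kcal/mol. The fourth entry on the board is a reaction energy in electronic energy between the separate, relaxed molecules of the two sides at ωB97M-V/def2-TZVP//B3LYP-D3(BJ)/def2-SVP in the gas phase that comes to 7.4 kcal/mol.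

That leaves the shifts, and we take the barriers one at a time against the level of the geometry. For the change of basis set, going from B3LYP-D3(BJ)/def2-SVP to B3LYP-D3(BJ)/def2-TZVP//B3LYP-D3(BJ)/def2-SVP, in electronic energy in the gas phase, moves the barrier, counted from the reactant at its lowest located minimum, by 0.9 kcal/mol, which counts as about the same. For the second functional, going from B3LYP-D3(BJ)/def2-SVP to PBE0-D3(BJ)/def2-SVP//B3LYP-D3(BJ)/def2-SVP, in electronic energy in the gas phase, moves the barrier, counted from the reactant at its lowest located minimum, by 0.9 kcal/mol, which counts as about the same. And for the third functional, going from B3LYP-D3(BJ)/def2-SVP to ωB97M-V/def2-TZVP//B3LYP-D3(BJ)/def2-SVP, in electronic energy in the gas phase, raises the barrier, counted from the reactant at its lowest located minimum, by 2.5 kcal/mol.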